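The forecaster saw the drawn structures, the bonds that change, and the level and medium of the calculation, and it saw none of the computed numbers: no barrier and no distance. The step as drawn is `C(N(C)c1nc(c[n:4]c1)C(=O)Nc1ccc(cc1)F)c1ccc(cc1)F.[CH3:8][Cl:5]>>CN(c1c[n+:4](cc(n1)C(=O)Nc1ccc(F)cc1)[CH3:8])Cc1ccc(cc1)F.[Cl-:5]`. As drawn, the step is an SN2 attack on an alkyl halide by a pyridine-type nitrogen.

The substrate is a six-membered ring holding two nitrogens. N4 lies between two ring carbons that each carry one hydrogen. The other two ring carbons flank the second ring nitrogen. One of them bears a nitrogen with a methyl group and a fluorobenzyl group, and the other bears a carboxamide group whose nitrogen carries a fluorophenyl ring. The chloromethane brings C8, joined to three hydrogens and to Cl5. N4-C8 forms and C8-Cl5 breaks, so two neutral molecules give a ring cation and a chloride ion.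

The forecaster reasoned that only the attraction within the pair would offset this charge separation. It thought the second ring nitrogen and the carboxamide group would make N4 a poorer nucleophile than the nitrogen of a simple pyridine. The forecaster expected the amino group to give back only part of that loss. It thought chloride a modest leaving group and this methyl carbon a weak electrophile. The forecaster argued that the large molecule with its two fluorinated rings would help spread the positive charge. It concluded that the barrier would sit at or slightly above that of a plain pyridine. The forecaster reasoned that C8-Cl5 would have to stretch before the charge separation paid off. It expected N4-C8 to be fairly short at the transition state, since a weak nucleophile would have to approach closely.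

The neural network potential OrbMol v2 provided structures and energies. Gas-phase electronic energy is meant, measured from the separated molecules, except where stated. For this methyl transfer the computation finds a barrier of 34.5 kcal/mol. The blind guess of 30.0 kcal/mol for the barrier came out 4.5 kcal/mol too low. A single initial conformer underlies the barrier.

Charges and Wiberg bond orders come from GFN2-xTB. The saddle point carries an N4-C8 bond order of 0.51 at the saddle beside a C8-Cl5 bond order of 0.39. The substrate has given up charge at the saddle point, and the chloromethane has taken up charge at the transition state.

Now the distances. The chloromethane in the reactants has a C8-Cl5 distance of 1.79 Å at the reactant end of the path. The computed saddle point shows C8-Cl5 of length 2.39 Å in the transition structure. The forecast of 2.42 Å for C8-Cl5 turned out 0.03 Å too long.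

On the nitrogen side, the product has N4-C8 of length 1.48 Å in the path's last minimum. The saddle point has N4-C8 measuring 1.83 Å in the transition structure. The forecast of 1.90 Å for N4-C8 proved 0.07 Å too long. The potential stands in for ωB97M-V with def2-TZVPD.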